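`CC[N+:5](=[CH2:1])[O-:2].C/[CH:6]=[CH:9]/[N+](=O)[O-]`

Two bonds have to form, C1-C6 and O2-C9, in `CC[N+:5](=[CH2:1])[O-:2].C/[CH:6]=[CH:9]/[N+](=O)[O-]>>CC[N:5]1[CH2:1][C@@H:6](C)[C@H:9]([N+](=O)[O-])[O:2]1`. C1-N5 drops to a single bond, and C6-C9 drops to a single bond. As drawn, from left to right, this step is a 1,3-dipolar cycloaddition of a nitrone to an alkene. Reading the partners: in `[CH2:1]=[N+:5]([O-:2])CC`, C1 is the methylene end, doubly bonded to N5, which also carries the ethyl group and the formally negative O2. In `C/[CH:6]=[CH:9]/[N+](=O)[O-]`, C6 bears the methyl group and C9 bears the nitro group. The new links join C1 to C6 and O2 to C9. The drawn product `CC[N:5]1[CH2:1][C@@H:6](C)[C@H:9]([N+](=O)[O-])[O:2]1` therefore has a five-membered ring of N5, C1, C6, C9 and O2.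

At the saddle point the reacting atoms form a ring of five atoms, and the shape is exo. The saddle point and the minima on both sides were optimised at B3LYP-D3(BJ)/def2-SVP, and every other level here is a single point on those geometries. Open questions for later me: how high is the barrier on each level, which way does each shift go, and what becomes of the reaction energy?

The setting, unless another is named: electronic energy, B3LYP-D3(BJ)/def2-SVP, the gas phase, with a barrier measured from the separated molecules. The starting values are a 3.1 kcal/mol barrier above the separated molecules, in electronic energy at B3LYP-D3(BJ)/def2-SVP in the gas phase. The whole step comes with a reaction energy of -33.1 kcal/mol between the separate, relaxed molecules of the two sides, in electronic energy at B3LYP-D3(BJ)/def2-SVP in the gas phase.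

Now the single points, one level after another. For the two sides of the step, the calculation has a reaction energy of -40.0 kcal/mol between the separate, relaxed molecules of the two sides, in electronic energy at PBE0-D3(BJ)/def2-SVP//B3LYP-D3(BJ)/def2-SVP in the gas phase. Which way does the barrier shift, and by how much? In electronic energy in the gas phase, the change from B3LYP-D3(BJ)/def2-SVP to PBE0-D3(BJ)/def2-SVP//B3LYP-D3(BJ)/def2-SVP lowers the barrier, counted from the separated molecules, by 2.1 kcal/mol. That leaves a 1.0 kcal/mol barrier above the separated molecules, in electronic energy at PBE0-D3(BJ)/def2-SVP//B3LYP-D3(BJ)/def2-SVP in the gas phase. The complex of the partners offers a second zero, and from there the saddle point stands at an 8.8 kcal/mol barrier above the complex of the two partners, in electronic energy at PBE0-D3(BJ)/def2-SVP//B3LYP-D3(BJ)/def2-SVP in the gas phase. One caution: in a basis of this size each partner borrows the other's basis functions once the two are close, which lowers the complex and the transition state by a few kcal/mol against the separated molecules (basis-set superposition).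

Next basis set, same geometries. The saddle point now comes out with a 6.2 kcal/mol barrier above the separated molecules, in electronic energy at PBE0-D3(BJ)/def2-TZVP//B3LYP-D3(BJ)/def2-SVP in the gas phase. Between the two sides there is a reaction energy of -34.3 kcal/mol between the separate, relaxed molecules of the two sides, in electronic energy at PBE0-D3(BJ)/def2-TZVP//B3LYP-D3(BJ)/def2-SVP in the gas phase. In electronic energy in the gas phase, the change from B3LYP-D3(BJ)/def2-SVP to PBE0-D3(BJ)/def2-TZVP//B3LYP-D3(BJ)/def2-SVP raises the barrier, counted from the separated molecules, by 3.1 kcal/mol.

One level remains, again on the same structures. Its entry for the saddle point is a 5.1 kcal/mol barrier above the separated molecules, in electronic energy at ωB97X-D/def2-SVP//B3LYP-D3(BJ)/def2-SVP in the gas phase. Its entry for the step as a whole is a reaction energy of -39.8 kcal/mol between the separate, relaxed molecules of the two sides, in electronic energy at ωB97X-D/def2-SVP//B3LYP-D3(BJ)/def2-SVP in the gas phase. In electronic energy in the gas phase, the change from B3LYP-D3(BJ)/def2-SVP to ωB97X-D/def2-SVP//B3LYP-D3(BJ)/def2-SVP raises the barrier, counted from the separated molecules, by 2.0 kcal/mol.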